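In the drawn reaction `CO[C:6]1=[CH:3][C@@H:1]2[C:9](=O)[O:10][C@H:5]1[C:4](C(F)(F)F)=[C:8]2C>>CO[c:6]1[cH:3][cH:1][c:8](C)[c:4](C(F)(F)F)[cH:5]1.O=[C:9]=[O:10]`, the reacting carbons C1 and C5 each carry one hydrogen, C8 next to C1 bears a methyl group, C4 next to C5 bears a trifluoromethyl group, and C6 next to C5 bears a methoxy group. The step drawn here, read from left to right, is a retro-Diels-Alder loss of carbon dioxide from the bicyclic adduct of a 2-pyrone and an alkyne. The reactant `CO[C:6]1=[CH:3][C@@H:1]2[C:9](=O)[O:10][C@H:5]1[C:4](C(F)(F)F)=[C:8]2C` is that adduct: C1 and C5 are its bridgeheads, linked by three bridges of two atoms each, namely C3 and C6, C8 and C4, and C9 and O10. C3-C6 and C8-C4 are drawn as double bonds, and C3 carries one hydrogen. C9 carries a carbonyl oxygen and is bonded to O10, an ester link between the bridgeheads. The all-carbon ring of the reactant has six members. The product side holds two separate molecules. One is `CO[c:6]1[cH:3][cH:1][c:8](C)[c:4](C(F)(F)F)[cH:5]1`, a benzene ring bearing three substituents; the other is `O=[C:9]=[O:10]`, carbon dioxide. Two bonds break, C1-C9 and C5-O10, and these are the links that tie the ester bridge to the bridgeheads. No bond forms between atoms that were apart in the reactant. O10-C9 rises to a double bond, and C9 with its two oxygens makes up the carbon dioxide. C1-C3, C1-C8, C6-C5 and C5-C4, each a single bond in the reactant, gain double-bond character as bonds of the benzene ring. C3-C6 and C8-C4 are ring bonds of the benzene ring in the product. Reaction energies are differences between the separate, relaxed molecules of the two sides; both levels are run on one set of geometries, from B3LYP-D3(BJ)/def2-SVP; all energies are electronic energies in the gas phase. From M06-2X/def2-TZVP to ωB97M-V/def2-TZVP this step's reaction energy goes from -43.6 kcal/mol to -40.4 kcal/mol; that is a shift of +3.2 kcal/mol. Over 367 counted steps of this class, the median shift is +2.7 kcal/mol and eight of ten fall between +2.4 kcal/mol and +3.2 kcal/mol; among those counted, this step lies at the upper end of that span. For a further step in this class, add 2.7 kcal/mol to the value at M06-2X/def2-TZVP, and the result estimates its reaction energy at ωB97M-V/def2-TZVP, allowing 0.5 kcal/mol, as far as that span reaches from the median; the margin is on the shift between the two levels alone, not on how accurate either level is. Applied to this step, the rule turns -43.6 kcal/mol into -40.9 kcal/mol (plus 2.7 kcal/mol); the value computed at ωB97M-V/def2-TZVP is -40.4 kcal/mol, a gap of 0.5 kcal/mol, inside the margin.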